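`C[n:2]1[n:8][n:3][c:1](C2CCCC2)[n:9]1`

The bonds to look for, C1-N3 and N2-N8, stand in this drawing: `C[n:2]1[n:8][n:3][c:1](C2CCCC2)[n:9]1>>C[N-:2][N+:9]#[C:1]C1CCCC1.[N:8]#[N:3]`. The step drawn here, read from left to right, is a loss of dinitrogen from a 2,5-disubstituted tetrazole to a nitrile imine. The reactant, `C[n:2]1[n:8][n:3][c:1](C2CCCC2)[n:9]1`, is a five-membered ring of four nitrogens and one carbon. C1 is that carbon; it carries a cyclopentyl group and is joined in the ring to N3 and N9. N2 carries a methyl group and is joined in the ring to N8 and N9. N3 and N8 sit side by side between C1 and N2, and neither bears a substituent; N9 bears none either. Two ring bonds break, C1-N3 and N2-N8, one on each side of the N3 and N8 pair. Those two nitrogens end up on their own as dinitrogen, `[N:8]#[N:3]`, and N8-N3 rises to a triple bond. The ring is gone, and what remains is the open chain `C[N-:2][N+:9]#[C:1]C1CCCC1`. Its new feature is C1-N9, which rises to a triple bond. C1 now bears the cyclopentyl group and N9 alone, N9 carries a formal positive charge, and N2, with its methyl group, carries a formal negative charge. In this class one molecule passes through the saddle point; level, geometries and harmonic frequencies: B3LYP-D3(BJ)/def2-SVP; an ideal gas, 298.15 K, 1 atm; barriers count from the minimum at the reactant end of the path. To reach a free energy of activation the electronic barrier is corrected for zero-point energy, for thermal enthalpy and, through minus the temperature times its change, for entropy. The electronic barrier of this step, 44.0 kcal/mol, becomes 39.8 kcal/mol in free energy: the correction amounts to -4.2 kcal/mol. Taken alone the entropy term amounts to -1.0 kcal/mol; with one molecule, translation is kept and rotation nearly so, and what changes is vibration. Over 61 counted steps of the class: a median correction of -4.3 kcal/mol, -4.9 kcal/mol to -3.9 kcal/mol for four in five; this step's correction lies inside that range. To estimate a further step of this class, take 4.3 kcal/mol off its electronic barrier and expect to be within 0.6 kcal/mol, as for at least four in five counted steps. Applied here the rule yields 39.7 kcal/mol, the calculation 39.8 kcal/mol; that leaves 0.1 kcal/mol, which is inside the margin.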